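How far along its path does the saddle point of this step lie, and where does that place it among the steps of its class?

Start at the reactant end of the path, before any bond has started to change. There the two molecules stand as drawn on the left of the scheme: `Cl[C:9]#[N+:6][N-:2]c1ccccc1.FC(F)(F)[C:5]#[N:3]>>FC(F)(F)[c:5]1[n:2](-c2ccccc2)[n:6][c:9](Cl)[n:3]1`. As drawn, from left to right, this step is a 1,3-dipolar cycloaddition of a nitrile imine to a nitrile.

The nitrile imine is `Cl[C:9]#[N+:6][N-:2]c1ccccc1`. Its reacting atoms form a chain of three: C9, N6 and N2. C9 is joined to N6 by a triple bond and N6 is joined to N2 by a single bond, and the drawing puts a formal positive charge on N6 and a formal negative charge on N2. Each end of the chain bears one substituent: C9 carries a chlorine atom and N2 carries a phenyl group. N6, the middle atom, bears none.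

The nitrile is `FC(F)(F)[C:5]#[N:3]`. Its reacting atoms are the two ends of a triple bond, C5 and N3. C5 carries a trifluoromethyl group, so three fluorine atoms stand on the carbon next to it. N3 bears no substituent.

Two bonds form in this step, and each joins one partner to the other. C9-N3 forms between the chlorine-bearing end of the chain and the nitrile nitrogen. N2-C5 forms between the phenyl-bearing end of the chain and the nitrile carbon. No bond breaks: every bond of the two reactants is still there in the product. Drawn as triple in the reactants, C9-N6 and N3-C5 are bonds of a ring in the product, and N6-N2 is a bond of that ring as well. At the saddle point the reacting atoms form a ring of five atoms: C9, N6, N2, C5 and N3.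

The product is `FC(F)(F)[c:5]1[n:3][c:9](Cl)[n:6][n:2]1-c1ccccc1`. Its ring has five members, two carbons and three nitrogens, and going round it one meets C5, N2, N6, C9 and N3. The chlorine atom stands on C9, the phenyl group on N2 and the trifluoromethyl group on C5. The phenyl and trifluoromethyl groups therefore stand on neighbouring ring atoms, while C9 has N6 and N3 as its ring neighbours.

Counted from the complex of the two partners, the energies are electronic, at B3LYP-D3(BJ)/def2-SVP in the gas phase; how far a bond has come is measured by the share made of its change in Wiberg bond order from end to end of the path. 5.8 kcal/mol is the barrier, -83.4 kcal/mol the reaction energy. The saddle point in numbers: C9-N3 2.24 Å (bond order 0.21) and N2-C5 2.27 Å (bond order 0.20). The 47 steps of its class, computed alike, have a median of 17% for how far the two forming bonds have come at the saddle point, and eight of ten lie between 15% and 18%; here it is 15% on the mean: this step lies at the lower edge of that span, within a point of its end. These steps split at their median reaction energy, -78.0 kcal/mol: the more downhill half has its saddle points at a median of 17%, the other half at 17%: within a point of each other: in this class the two halves do not part; this step is of the more downhill half. Beside two other classes computed alike, from the most downhill on, each with its median reaction energy and the median of how far the bonds have come at its saddle points: this step's own class, 47 steps: -78.0 kcal/mol, 17%; 97 steps of the kind a [3,3]-sigmatropic rearrangement of an allylic imidate to an amide (the Overman type): -19.2 kcal/mol, 45%; 53 steps of the kind a [2+2] cycloreversion of a 4-alkylidene beta-lactone to two ketenes: +24.5 kcal/mol, 57%. On a next step of this step's class allow for 2 points to either side of the class's median: eight of ten or more of its steps lie within that.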